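As drawn, the reactant `[CH3:8]O[c:7]1[cH:1]nc[nH]1` is a five-membered ring with two nitrogen atoms and a methoxy group. The methoxy oxygen is bonded to the ring carbon C7, and its methyl carbon is C8. C7 has two ring neighbours: a nitrogen that bears a hydrogen, and the carbon C1, which carries one hydrogen and is bonded on its other side to the second ring nitrogen. In the product `[CH2-:8][O+]=[C:7]1[CH2:1]N=CN1` the hydrogen H8 has moved within the molecule. C8-H8 breaks and C1-H8 forms. C1 then carries two hydrogens, the oxygen is drawn with a positive formal charge and a double bond to C7, and C8 is drawn as a methylene end with a negative formal charge. The reacting atoms C8, the oxygen, C7, C1 and H8 make up a ring of five atoms at the transition state, and no second molecule takes part.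

From the structures alone, the forecaster reasoned that every change in the bonding is costly. It argued that the ring would give up its cyclic conjugation when C1 becomes saturated, and, mistakenly, that the separated charges on the oxygen and C8 would find no good place to spread; in fact the positive charge can spread through C7 onto the nitrogen that bears a hydrogen. The forecaster concluded that the product should lie high above the reactant, so the transition state would resemble the product. It pictured H8 as detaching from C8 in advance of its arrival at C1, so the breaking bond was expected to change earlier. The forecaster thought that the bent five-atom geometry of the transfer would add a further cost to the climb. It expected one continuous event without an intermediate, and a very high barrier.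

The path can now be followed from the reactant end. Two conventions apply: what follows is electronic energy at B3LYP-D3(BJ)/def2-SVP in the gas phase wherever nothing else is named, with each barrier counted from the minimum at the reactant end of the path, and the bond orders are of Wiberg's kind, in the IAO basis. What matters at any point is where H8 stands between its two carbon atoms. On the reactant side of the summit, 27% into the stretch of the path in which the bonds change, the electronic energy at B3LYP-D3(BJ)/def2-SVP in the gas phase stands at 55.8 kcal/mol above the minimum at the reactant end of the path; C1-H8 is 1.57 Å long (bond order 0.26), C8-H8 is 1.46 Å long (0.67).

Next comes the position of the summit itself: the transition state lies at 54% of the stretch of the path in which the bonds change. For its height the calculation gives a 69.4 kcal/mol barrier in electronic energy above the minimum at the reactant end of the path at B3LYP-D3(BJ)/def2-SVP in the gas phase, and on the same geometries it gives a 73.6 kcal/mol barrier in electronic energy above the minimum at the reactant end of the path at ωB97M-V/def2-TZVP//B3LYP-D3(BJ)/def2-SVP in the gas phase. Regarding the height, the blind forecast of 82.0 kcal/mol for the barrier in electronic energy above the minimum at the reactant end of the path at B3LYP-D3(BJ)/def2-SVP in the gas phase came out 12.6 kcal/mol too high. As to the character of the summit, the blind forecast that the transition state would be late holds: judged by how far the bond changes have come, the transition state is late.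

How is the transfer timed between the two carbon atoms? The calculation shows that C8-H8 reaches half of its change at 37% of the stretch of the path in which the bonds change, and that C1-H8 reaches half of its change at 38% of that stretch. On the sequence, the blind forecast that C8-H8 would change before C1-H8 along the path does not hold: along the path C8-H8 and C1-H8 change together. On the form of the path, the forecast that the path would run in one stage holds: the path has a single stage.

It remains to look at H8 and at the energy close to the product end, where 95% into the stretch of the path in which the bonds change, the electronic energy at B3LYP-D3(BJ)/def2-SVP in the gas phase stands at 67.1 kcal/mol above the minimum at the reactant end of the path; C1-H8 is 1.15 Å long (bond order 0.83), C8-H8 is 2.30 Å long (0.11).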